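Which groups sit on or next to the reacting atoms of `O=[CH:7]/[C:9](O)=[CH:1]\[OH:4]>>O[C:9]#[CH:1].O=[CH:7][OH:4]`? The reactant is a three-carbon chain. C1 carries one hydrogen and a hydroxyl group, whose oxygen is O4. C9, joined to C1 by a double bond, carries a second hydroxyl group and the formyl carbon C7. C7 carries a hydrogen and a carbonyl oxygen. As drawn, C7 and O4 stand on the same side of the double bond.

The steps of one class all share one pattern of changing bonds between the same elements; in this step a carbon-oxygen bond forms, a carbon-carbon bond breaks, a carbon-oxygen bond breaks and a carbon-carbon double bond becomes a triple bond; the members are steps that start from one molecule, taken from a public data set and computed anew. In the steps of one class the same bonds change and the same ones share an atom; the members have at most 10 non-hydrogen atoms.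

Which bonds change between these atoms? The C1-O4 bond breaks, and O4 gains a new bond to the formyl carbon: the C7-O4 bond forms. The C9-C7 bond breaks in the same step, and the C9-C1 double bond rises to a triple bond. At the saddle point, C7, C9, C1 and O4 make up a ring of four atoms.

What is new in the products? One molecule has become two. C7 now bears the hydroxyl group of O4 beside its hydrogen and its carbonyl oxygen: this molecule is formic acid. C9 and C1 now share a triple bond, with a hydroxyl group on C9 and a hydrogen on C1: this molecule is ethynol.

The two barriers told here count from the minimum at the reactant end of the path; in this class one molecule passes through the saddle point; all at B3LYP-D3(BJ)/def2-SVP, geometries and harmonic frequencies too, as an ideal gas at 298.15 K and 1 atm. A Gibbs free energy of activation adds to the electronic barrier the changes in zero-point energy, thermal enthalpy and, times minus the temperature, entropy. -2.1 kcal/mol: that is the correction of this step, whose barrier is 86.0 kcal/mol in electronic energy and 83.9 kcal/mol in free energy. The class is counted over 78 steps: their median correction is -3.0 kcal/mol, and four in five of them fall between -4.5 kcal/mol and -2.0 kcal/mol; the step told here lies inside that range. The rule to carry over: electronic barrier less 3.0 kcal/mol gives the barrier in free energy, within 1.5 kcal/mol for at least four in five counted steps. The rule's answer for this step is 83.0 kcal/mol, the calculated barrier 83.9 kcal/mol; they part by 0.9 kcal/mol: inside the margin.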